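Question: which bonds change in `COc1ccc(/[CH:6]=[CH:7]\[CH2:1][O:4][C:3](C(F)(F)F)=[NH:5])cc1>>COc1ccc([C@H:6]([CH:7]=[CH2:1])[NH:5][C:3](C(F)(F)F)=[O:4])cc1`, and what is the barrier of this step?

N5-C6 has to be made and O4-C1 has to be broken. The step drawn here, read from left to right, is a [3,3]-sigmatropic rearrangement of an allylic imidate to an amide (the Overman type).

The reactant `COc1ccc(/[CH:6]=[CH:7]\[CH2:1][O:4][C:3](=[NH:5])C(F)(F)F)cc1` is an open chain attached to a benzene ring, the one ring it contains. That ring carries a methoxy group and, para to it, the alkene carbon C6, which bears one hydrogen. The double bond between C6 and C7 is drawn cis: the aryl group on C6 and the methylene carbon C1 on C7 stand on the same side. C1 carries two hydrogens and is joined to O4. O4 links C1 to C3, and C3 bears a trifluoromethyl group and a double bond to N5, which carries one hydrogen. The reacting atoms run along one chain, C6, C7, C1, O4, C3, N5, and its two ends, C6 and N5, are the atoms of the new bond.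

While O4-C1 breaks and N5-C6 forms, C3-O4 rises to a double bond, N5-C3 drops to a single bond, C1-C7 rises to a double bond and C7-C6 drops to a single bond. At the saddle point, in the calculation, these six reacting atoms form a ring in a chair shape.

The product `[CH2:1]=[CH:7][C@H:6]([NH:5][C:3](=[O:4])C(F)(F)F)c1ccc(OC)cc1` has a carbonyl group at C3, which now bears O4, N5 and the trifluoromethyl group. C6 now bears N5 beside the aryl group, one hydrogen and C7, and it is drawn as a stereocentre of one defined configuration. C7 and C1 form a vinyl group with C1 as its methylene end.

Counted from the reactant at its lowest located minimum: electronic energies, gas phase, geometries from B3LYP-D3(BJ)/def2-SVP throughout. At B3LYP/def2-SVP this step's barrier is 32.5 kcal/mol, at B3LYP-D3(BJ)/def2-SVP 31.0 kcal/mol: a move by -1.5 kcal/mol. In its class, 92 steps computed alike, the same change comes to -3.3 kcal/mol in the median and to between -5.6 kcal/mol and -2.0 kcal/mol in eight of ten: this step lies over the upper end of that span. What to allow for on a next step of this class computed alike: 2.3 kcal/mol around the barrier at B3LYP/def2-SVP with the class's median added, as in eight of ten or more of these steps. For this step the sum is 29.2 kcal/mol and the barrier at B3LYP-D3(BJ)/def2-SVP 31.0 kcal/mol: 1.8 kcal/mol apart, within the allowance; the allowance is the longer of the span's two sides, so a step beyond the span's nearer end can still lie within the allowance; taken as it is, the barrier at B3LYP/def2-SVP misses that at B3LYP-D3(BJ)/def2-SVP by 1.5 kcal/mol; this step is itself among the 92 steps counted.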